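`[CH:1]#[N+:9][CH2-:8].CO/[CH:2]=[CH:7]/[N+](=O)[O-]`

Let me start with the bonds. C1-C7 forms. C8-C2 forms. I take the atoms one at a time.

One reactant is `[CH:1]#[N+:9][CH2-:8]`. C1 is one carbon end, C8 is the methylene end with the formal negative charge, and N9 sits between them with the formal positive charge. The other reactant is `CO/[CH:2]=[CH:7]/[N+](=O)[O-]`. C2 bears the methoxy group. C7 bears the nitro group. C7-C2 is drawn as a double bond in this reactant.

Now I join them. C1 goes to C7, the nitro carbon. C8 goes to C2, the methoxy carbon. That links C1, C7, C2, C8 and N9 into a closed chain, so a ring closes. The product is `CO[C@H:2]1[CH2:8][N:9]=[CH:1][C@@H:7]1[N+](=O)[O-]`. I count its ring as drawn: five members, four carbons and one nitrogen. C7-C2 drops to a single bond, and C1-N9 drops from a triple to a double bond.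

The whole step is `[CH:1]#[N+:9][CH2-:8].CO/[CH:2]=[CH:7]/[N+](=O)[O-]>>CO[C@H:2]1[CH2:8][N:9]=[CH:1][C@@H:7]1[N+](=O)[O-]`. I commit to that and move on.

What is open? How high is the saddle point? And does that height stay one number when the method changes, or when a solvent model is put around the molecules?

I need a convention for the energies, and here it is: what follows is electronic energy at ωB97M-V/def2-TZVP on geometries from B3LYP-D3(BJ)/def2-SVP in the gas phase wherever nothing else is named, with each barrier counted from the separated molecules.

For the height, the calculation finds a 7.2 kcal/mol barrier in electronic energy above the separated molecules at ωB97M-V/def2-TZVP//B3LYP-D3(BJ)/def2-SVP in the gas phase.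

Now the same geometries with other methods. Side by side, keeping the structures of the saddle point and of the minima on both sides as B3LYP-D3(BJ)/def2-SVP gave them, the barrier in electronic energy above the separated molecules in the gas phase is 4.5 kcal/mol at B3LYP-D3(BJ)/def2-SVP, 2.9 kcal/mol at B3LYP-D3(BJ)/6-31G(d), 3.5 kcal/mol at M06-2X/6-31G(d) and 7.2 kcal/mol at ωB97M-V/def2-TZVP.

I take the shifts against the geometry's own method one by one. For the change of basis, in electronic energy in the gas phase, the change from B3LYP-D3(BJ)/def2-SVP to B3LYP-D3(BJ)/6-31G(d)//B3LYP-D3(BJ)/def2-SVP lowers the barrier, counted from the separated molecules, by 1.6 kcal/mol. For the change of functional, in electronic energy in the gas phase, the change from B3LYP-D3(BJ)/def2-SVP to M06-2X/6-31G(d)//B3LYP-D3(BJ)/def2-SVP moves the barrier, counted from the separated molecules, by 1.0 kcal/mol, which counts as about the same.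

The solvent models are left. Acetonitrile to begin with: going from the gas phase to a conductor-like polarizable continuum model of acetonitrile at B3LYP-D3(BJ)/def2-SVP, in electronic energy, raises the barrier, counted from the separated molecules, by 1.4 kcal/mol. With the second model, going from the gas phase to the SMD (solvation model based on density) continuum model of acetonitrile at B3LYP-D3(BJ)/def2-SVP, in electronic energy, raises the barrier, counted from the separated molecules, by 1.1 kcal/mol.

Then toluene: going from the gas phase to a conductor-like polarizable continuum model of toluene at B3LYP-D3(BJ)/def2-SVP, in electronic energy, moves the barrier, counted from the separated molecules, by 0.8 kcal/mol, which counts as about the same. And finally, going from the gas phase to the SMD (solvation model based on density) continuum model of toluene at B3LYP-D3(BJ)/def2-SVP, in electronic energy, moves the barrier, counted from the separated molecules, by 0.5 kcal/mol, which counts as about the same.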